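In `C[C:8](=[O:1])[O:5][CH2:6][CH2:9]OC=O` an acetate group and a formate group sit at the two ends of a two-carbon chain. The acetate is joined through O5 to the methylene carbon C6, and its carbonyl oxygen O1 hangs on C8, which also bears a methyl group. The neighbouring carbon C9 carries the formate oxygen and the hydrogen H9. On the way to `C[C:8](=[O:5])[OH:1]` and `[CH2:6]=[CH:9]OC=O`, H9-O1 forms while H9-C9 breaks and C6-O5 breaks. C9-C6 rises to a double bond, O5-C8 rises to a double bond, and C8-O1 drops to a single bond. The reacting atoms form a ring of six atoms at the transition state.

From the structures alone, the forecaster reasoned that the climb would be intrinsically costly, since a weakly basic carbonyl oxygen should have to take up the hydrogen with no outside help. It reasoned that the formate oxygen on C9 should make H9 somewhat more acidic, and that the emerging double bond could draw on that oxygen's lone pair. The forecaster thought that the same group would disfavour positive charge growing on C6, and it expected on balance a barrier somewhat under that of a plain ethyl ester. For the reaction energy, the forecaster argued that trading two sigma bonds for a pi bond and an oxygen-hydrogen bond should cost energy, and that the enol ester product would bring no special stabilisation.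

A convention is needed at this point: energies are given in electronic energy at ωB97M-V/def2-TZVP//B3LYP-D3(BJ)/def2-SVP in the gas phase, unless something else is named, and a barrier is counted from the reactant at its lowest located minimum. For this saddle point the calculation gives a barrier of 55.3 kcal/mol in electronic energy above the reactant at its lowest located minimum at ωB97M-V/def2-TZVP//B3LYP-D3(BJ)/def2-SVP in the gas phase. On the height of the climb, the blind forecast of 46.0 kcal/mol for the barrier in electronic energy above the reactant at its lowest located minimum at ωB97M-V/def2-TZVP//B3LYP-D3(BJ)/def2-SVP in the gas phase was 9.3 kcal/mol too low. The two sides are separated by a reaction energy in electronic energy between the separate, relaxed molecules of the two sides at ωB97M-V/def2-TZVP//B3LYP-D3(BJ)/def2-SVP in the gas phase that comes to 17.1 kcal/mol. The blind forecast of 12.0 kcal/mol for the reaction energy in electronic energy between the separate, relaxed molecules of the two sides at ωB97M-V/def2-TZVP//B3LYP-D3(BJ)/def2-SVP in the gas phase was 5.1 kcal/mol too low.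

The same saddle point carries other numbers once the kind of energy is changed. With the vibrational ground level included one obtains a barrier of 50.2 kcal/mol in electronic energy with zero-point energy above the reactant at its lowest located minimum at ωB97M-V/def2-TZVP//B3LYP-D3(BJ)/def2-SVP in the gas phase. The enthalpy of activation is the difference in enthalpy between the saddle point and the reactant, that is, the electronic difference with zero-point and thermal terms added. Here it appears as a barrier of 50.3 kcal/mol in enthalpy above the reactant at its lowest located minimum at ωB97M-V/def2-TZVP//B3LYP-D3(BJ)/def2-SVP in the gas phase. The next kind is a barrier of 49.1 kcal/mol in free energy (harmonic, 1 atm) above the reactant at its lowest located minimum at ωB97M-V/def2-TZVP//B3LYP-D3(BJ)/def2-SVP in the gas phase. Treating the low modes differently, going from electronic energy to free energy (low modes after Grimme, 1 atm) at B3LYP-D3(BJ)/def2-SVP in the gas phase lowers the barrier, counted from the reactant at its lowest located minimum, by 5.6 kcal/mol. The change of standard state leaves a barrier of 49.1 kcal/mol in free energy (harmonic, 1 M) above the reactant at its lowest located minimum at ωB97M-V/def2-TZVP//B3LYP-D3(BJ)/def2-SVP in the gas phase.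

Turning to the level of theory, keeping the structures of the saddle point and of the minima on both sides as B3LYP-D3(BJ)/def2-SVP gave them, the barrier in electronic energy above the reactant at its lowest located minimum in the gas phase is 51.6 kcal/mol at B3LYP-D3(BJ)/def2-SVP, 53.8 kcal/mol at B3LYP/6-31G(d), 51.7 kcal/mol at PBE0-D3(BJ)/def2-TZVP, 54.8 kcal/mol at ωB97X-D/def2-TZVP and 55.3 kcal/mol at ωB97M-V/def2-TZVP. As a shift, set against B3LYP-D3(BJ)/def2-SVP, ωB97X-D/def2-TZVP//B3LYP-D3(BJ)/def2-SVP raises the barrier, counted from the reactant at its lowest located minimum, by 3.2 kcal/mol, both in electronic energy in the gas phase. For the other hybrid functional, set against B3LYP-D3(BJ)/def2-SVP, PBE0-D3(BJ)/def2-TZVP//B3LYP-D3(BJ)/def2-SVP moves the barrier, counted from the reactant at its lowest located minimum, by 0.1 kcal/mol, which counts as about the same, both in electronic energy in the gas phase. The medium comes last: going from the gas phase to the SMD (solvation model based on density) continuum model of acetonitrile at B3LYP-D3(BJ)/def2-SVP, in electronic energy, moves the barrier, counted from the reactant at its lowest located minimum, by 0.3 kcal/mol, which counts as about the same. For the second solvent, going from the gas phase to the SMD (solvation model based on density) continuum model of toluene at B3LYP-D3(BJ)/def2-SVP, in electronic energy, moves the barrier, counted from the reactant at its lowest located minimum, by 0.3 kcal/mol, which counts as about the same.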